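What is meant by "the barrier" of the step `COC(=O)[CH:5]=[N+:9]=[N-:4].COC(=O)C[C:6]#[CH:3]>>COC(=O)C[C:6]1=[CH:3][C@H:5](C(=O)OC)[N:9]=[N:4]1`, given that one saddle point can be quoted as several different numbers?

The ring in which the bonds change holds five atoms: C5, N9, N4, C6 and C3. C5 is the diazo carbon, with its ester group and one hydrogen. N9 is the central nitrogen of the diazo unit and N4 its terminal nitrogen. C3 and C6 are the two alkyne carbons: C3 carries a hydrogen, and C6 carries the methylene group that leads to the second ester group. Two bonds form, the new bonds C5-C3 and N4-C6. C5-N9 drops to a single bond, and C3-C6, drawn triple in the alkyne, is drawn double in the ring of the product. As drawn, from left to right, this step is a 1,3-dipolar cycloaddition of a diazo compound to an alkyne.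

Three questions are open. How high does the saddle point stand? How far does that number move with the level of theory and with the medium? Where does the step lead?

Any height needs a stated convention. The setting, unless another is named: electronic energy, ωB97M-V/def2-TZVP//B3LYP-D3(BJ)/def2-SVP, the gas phase, with a barrier measured from the separated molecules. For the saddle point of this step the calculation finds an 18.8 kcal/mol barrier above the separated molecules, in electronic energy at ωB97M-V/def2-TZVP//B3LYP-D3(BJ)/def2-SVP in the gas phase.

The level of theory comes next. With the geometries held fixed, level after level on the same structures (the saddle point and the minima on both sides, from B3LYP-D3(BJ)/def2-SVP), the barrier in electronic energy above the separated molecules in the gas phase reads 15.2 kcal/mol at B3LYP-D3(BJ)/def2-SVP, 17.5 kcal/mol at M06-2X/6-31G(d), 14.4 kcal/mol at PBE0-D3(BJ)/def2-SVP and 18.8 kcal/mol at ωB97M-V/def2-TZVP. Set against the level of the geometry itself, in electronic energy in the gas phase, the change from B3LYP-D3(BJ)/def2-SVP to M06-2X/6-31G(d)//B3LYP-D3(BJ)/def2-SVP raises the barrier, counted from the separated molecules, by 2.3 kcal/mol. A further comparison uses the same reference: in electronic energy in the gas phase, the change from B3LYP-D3(BJ)/def2-SVP to PBE0-D3(BJ)/def2-SVP//B3LYP-D3(BJ)/def2-SVP moves the barrier, counted from the separated molecules, by 0.8 kcal/mol: the two values count as about the same.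

The medium comes last, through four continuum treatments. In the first, at B3LYP-D3(BJ)/def2-SVP, in electronic energy, a conductor-like polarizable continuum model of acetonitrile in place of the gas phase raises the barrier, counted from the separated molecules, by 2.6 kcal/mol. In the second, at B3LYP-D3(BJ)/def2-SVP, in electronic energy, the SMD (solvation model based on density) continuum model of acetonitrile in place of the gas phase raises the barrier, counted from the separated molecules, by 1.7 kcal/mol. In the third, at B3LYP-D3(BJ)/def2-SVP, in electronic energy, a conductor-like polarizable continuum model of toluene in place of the gas phase raises the barrier, counted from the separated molecules, by 1.4 kcal/mol. In the fourth, at B3LYP-D3(BJ)/def2-SVP, in electronic energy, the SMD (solvation model based on density) continuum model of toluene in place of the gas phase moves the barrier, counted from the separated molecules, by 0.7 kcal/mol: the two values count as about the same.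

That leaves the end of the path, the ring of the product. The step has a reaction energy of -44.0 kcal/mol between the minima at the two ends of the path, in electronic energy at ωB97M-V/def2-TZVP//B3LYP-D3(BJ)/def2-SVP in the gas phase. The path shows a reaction energy of -39.2 kcal/mol between the minima at the two ends of the path, in electronic energy at B3LYP-D3(BJ)/def2-SVP in the gas phase.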